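Let us take our time over the drawing and begin with what any path here has to share. On the left of the board we put the sulfine `C/[C:4](C(=O)C(F)(F)F)=[S+:2]\[O-:1]`, and beside it the alkyne `FC(F)(F)C[C:8]#[CH:3]`. In the sulfine, C4 carries a methyl group and a trifluoroacetyl group and is double-bonded to S2. S2 bears the formal positive charge and is bonded to O1, which bears the formal negative charge. In the alkyne, C3 holds the terminal hydrogen, C8 holds the trifluoroethyl group, and a triple bond joins the two.

Three atoms of the sulfine, C4, S2 and O1, meet the two alkyne carbons, so a ring of five atoms closes. Whichever way that ring closes, two bonds form, one to C4 and one to O1. In either product C4-S2 is drawn as a single bond and C8-C3 as a double bond. In either product, too, C4 has four different neighbours: the methyl group, the trifluoroacetyl group, S2 and a ring carbon.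

What differs is which alkyne carbon goes where. One pairing joins C8 to C4 and C3 to O1: `C/[C:4](C(=O)C(F)(F)F)=[S+:2]\[O-:1].FC(F)(F)C[C:8]#[CH:3]>>C[C@:4]1(C(=O)C(F)(F)F)[S:2][O:1][CH:3]=[C:8]1CC(F)(F)F`. The substituted carbon at carbon path: this sulfine has two forms, and this step starts from the one with the larger group on carbon across from the oxygen; its barrier and reaction energy count from that form alone. The other pairing joins C3 to C4 and C8 to O1: `C/[C:4](C(=O)C(F)(F)F)=[S+:2]\[O-:1].FC(F)(F)C[C:8]#[CH:3]>>C[C@:4]1(C(=O)C(F)(F)F)[S:2][O:1][C:8](CC(F)(F)F)=[CH:3]1`. The substituted carbon at oxygen path: this sulfine has two forms, and this step starts from the one with the larger group on carbon across from the oxygen; its barrier and reaction energy count from that form alone. Look at the two products side by side: in one the trifluoroethyl group stands on the ring carbon next to C4, in the other on the ring carbon next to O1.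

That leaves us with some open questions. How far have the new bonds come when each path reaches its transition state? Does either new bond stand in front of its partner there? How high is each barrier? And in what do the two transition states differ?

Both transition states have the reacting atoms in a ring of five, and both are s-cis: the non-reacting carbonyl group on C4 has its oxygen on the same side of its bond to C4 as the double bond C4-S2. To follow the new bonds we need a measure, and here by bond order is meant the Wiberg bond order in the IAO basis, at B3LYP-D3(BJ)/def2-SVP.

We take the substituted carbon at carbon path and look at its pair of new bonds. At the saddle point, C4-C8 stands at 32% of its change in bond order at the transition state of the substituted carbon at carbon path, and O1-C3 stands at 32% of its change in bond order. Now we walk over to the substituted carbon at oxygen path and ask the same of its own pair. Here C4-C3 stands at 35% of its change in bond order at the transition state of the substituted carbon at oxygen path, and O1-C8 stands at 27% of its change in bond order.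

With the bonds followed, we can turn to the energies, and one convention serves for all of them: the setting, unless another is named: electronic energy, ωB97M-V/def2-TZVP//B3LYP-D3(BJ)/def2-SVP, the gas phase, with a barrier measured from the separated molecules. Now the height of each barrier, which brings us back to the fork on the board. Going from the substituted carbon at carbon path to the substituted carbon at oxygen path lowers the barrier in electronic energy above the separated molecules at ωB97M-V/def2-TZVP//B3LYP-D3(BJ)/def2-SVP in the gas phase by 2.0 kcal/mol, from 25.5 kcal/mol to 23.5 kcal/mol. On the verdict at the fork, the substituted carbon at oxygen path is favoured over the substituted carbon at carbon path, of the paths computed.

In what, then, do the two saddle points differ? We go through it one question at a time. How much of the bond change has each path made there? The mean share of their change in bond order that the two forming bonds have made at the transition state of the substituted carbon at carbon path, 32%, and that at the transition state of the substituted carbon at oxygen path, 31%, are about the same. Where on its path does each saddle point stand? The transition state is early in both paths. And how evenly do the new bonds share the change? At the transition state of the substituted carbon at carbon path, C4-C8 and O1-C3 are about equally far along. Across the two paths, the synchronicity at the transition state of the substituted carbon at carbon path, 0.99, is larger than that at the transition state of the substituted carbon at oxygen path, 0.87.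

What about the two ends of each path, the separate molecules on either side? The reaction energy in electronic energy between the separate, relaxed molecules of the two sides at ωB97M-V/def2-TZVP//B3LYP-D3(BJ)/def2-SVP in the gas phase on the substituted carbon at carbon path, -50.9 kcal/mol, is higher than that on the substituted carbon at oxygen path, -52.1 kcal/mol. One more look at the barriers, this time as the geometry step itself gives them: the barrier in electronic energy above the separated molecules at B3LYP-D3(BJ)/def2-SVP in the gas phase on the substituted carbon at oxygen path, 13.3 kcal/mol, is lower than that on the substituted carbon at carbon path, 14.9 kcal/mol.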